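Three bonds carry the change in `C1[CH2:4][CH:9]1[O:5][CH:2]=[O:1]>>C1[CH:4]=[CH:9]1.[OH:1][CH:2]=[O:5]`: O1-H4 forms, while C4-H4 breaks and O5-C9 breaks. As drawn, the starting molecule is a formate ester whose single-bonded oxygen O5 is attached to C9 of a three-membered carbon ring; the neighbouring ring carbon C4 bears H4, and the carbonyl oxygen O1 stands at the other side of the formyl carbon C2. The drawn products are a three-membered ring with a double bond between C4 and C9, and formic acid with the former H4 on O1. The reacting atoms form a ring of six atoms at the transition state. For the far side of the step, at the product end of the path the product molecules lie side by side in one complex.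

In e, and in the order reactant end of the path, transition state, product end, the named atoms bear these IAO charges, at B3LYP-D3(BJ)/def2-SVP: H4 0.16, 0.30, 0.35; C4 -0.28, -0.36, -0.16; C9 0.06, 0.06, -0.14; O5 -0.32, -0.42, -0.45; C2 0.40, 0.42, 0.41; O1 -0.44, -0.44, -0.45.

O5 is the ester oxygen that links the formyl carbon C2 to the ring carbon C9, and in the drawn acid it is the carbonyl oxygen. In the calculation, among the named atoms O5 has become more negative by 0.10 e on the way to the transition state, more than any other. By the labels, O5 is an end of the breaking bond O5-C9 and lies elsewhere in the molecule than the bond C4-H4, with C9 standing between the two.

In the order reactant end of the path, transition state, product end, the bonds that change have these Wiberg orders (IAO basis, at B3LYP-D3(BJ)/def2-SVP): O1-H4 0.00, 0.51, 0.80; C4-H4 0.94, 0.33, 0.02; O5-C9 0.92, 0.34, 0.01; C9-C4 0.98, 1.39, 1.93; C2-O5 1.12, 1.56, 1.81; O1-C2 1.81, 1.38, 1.14.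

The hydrogen H4 is bonded to the ring carbon C4 on one side of the drawing and to the oxygen O1 on the other, and the ester oxygen is detached from C9 in the same step. For this transfer of H4 and departure of the ester oxygen, the synchronicity at the transition state is 0.98: it is counted only over the bonds that form or break (O1-H4, C4-H4 and O5-C9), not over those that only change their order, and 1 would mean that all of them have gone through the same share of their change in bond order. The bond C4-H4 joins the transferred hydrogen to the ring carbon next to C9. As for the motion across the saddle point, the transition state has a single imaginary frequency of 1146i cm-1; of the stretching of the three forming and breaking bonds in that mode C4-H4 makes up the largest share, 53%. What the computed path shows for the energy of the step is one quantity only, counted for the ester with its carbon ring still whole: the elimination of formic acid has a barrier of 61.4 kcal/mol in electronic energy above the minimum at the reactant end of the path at ωB97M-V/def2-TZVP//B3LYP-D3(BJ)/def2-SVP in the gas phase.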